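`C/[CH:9]=[N:7]\O.[H]/N=[CH:1]\[NH2:6]`

Reacting atoms first, as drawn. In acetaldehyde oxime, C9 carries a methyl group and one hydrogen and is double-bonded to N7, and N7 carries the hydroxyl group. In formamidine, C1 carries one hydrogen and is double-bonded to an imine nitrogen, and its remaining neighbour is N6, the nitrogen of the amino group. The whole step as drawn: `C/[CH:9]=[N:7]\O.[H]/N=[CH:1]\[NH2:6]>>[H]/N=[CH:1]\[CH:9](C)[N:7](O)[NH2:6]`. The steps classed with this one are steps that start from two molecules, taken from a public data set and computed anew; they share one pattern of bonds with it: a carbon-carbon bond forms, a nitrogen-nitrogen bond forms, a carbon-nitrogen bond breaks and a carbon-nitrogen double bond becomes a single bond. The class takes in which changing bonds share an atom and leaves out all else in a structure; in size the members go up to 10 non-hydrogen atoms. Two bonds form, C9-C1 and N7-N6. N6-C1 breaks, and C9-N7 drops to a single bond. Formamidine comes apart at its carbon-nitrogen single bond, and its two parts add across the double bond of the oxime: the amino group goes to N7, and the part with C1 goes to C9. At the saddle point the reacting atoms C9, N7, N6 and C1 form a ring of four atoms. The two molecules end as one. In the product C9 bears C1, the methyl group, a hydrogen and N7, and N7 bears C9, the hydroxyl group and the amino group of N6. Electronic energies in the gas phase, barriers from the separated molecules; both levels on geometries from B3LYP-D3(BJ)/def2-SVP. This step's barrier reads 85.7 kcal/mol at B3LYP/def2-SVP and 80.3 kcal/mol at B3LYP-D3(BJ)/def2-SVP, a move by -5.4 kcal/mol. That move has a median of -6.6 kcal/mol in its class (44 steps computed alike) and runs from -7.7 kcal/mol to -5.5 kcal/mol in eight of ten: this step lies over the upper end of that span. Add the class's median to a barrier at B3LYP/def2-SVP: in eight of ten or more of these steps the sum lay within 1.1 kcal/mol of the barrier at B3LYP-D3(BJ)/def2-SVP; on a next step of the class allow for as much. Taken as it is, this step's barrier at B3LYP/def2-SVP misses the one at B3LYP-D3(BJ)/def2-SVP by 5.4 kcal/mol; the sum with the median, 79.1 kcal/mol, is 1.2 kcal/mol off, outside the allowance. This step is one of the 44 steps counted.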